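`C[C@H:8]1[CH:5]=[CH:3][CH2:2][N:1]=[N:4]1>>C/[CH:8]=[CH:5]/[CH:3]=[CH2:2].[N:1]#[N:4]`

`Fc1ccccc1[C@H:8]1[CH:5]=[CH:3][CH2:2][N:1]=[N:4]1>>Fc1ccccc1/[CH:8]=[CH:5]/[CH:3]=[CH2:2].[N:1]#[N:4]`

The two reactions shown share their class: either one, taken from left to right as drawn, is a retro-Diels-Alder loss of dinitrogen from a 3,6-dihydropyridazine to a diene.

The single change between the two reactions is the group on C8: the methyl member carries a methyl group there, and the 2-fluorophenyl member carries a benzene ring with fluorine on the carbon next to the one bonded to C8. The left-hand side of each reaction is one molecule, built on a six-membered ring with two nitrogen atoms side by side. Around that ring, N4 is bonded to C8, C8 to C5, C5 to C3, C3 to C2, C2 to N1 and N1 to N4, and the double bonds are N1-N4 and C5-C3. The right-hand side is two molecules: dinitrogen, made of N1 and N4, and an open-chain diene running from C8 through C5 and C3 to C2. Two bonds break, C8-N4 and C2-N1, and no bond appears between atoms that are unbonded on the left. N1-N4 becomes a triple bond, C8-C5 and C3-C2 each rise to a double bond, and C5-C3 drops to a single bond. The changed group sits on C8, an atom whose bonds change, on both sides: on the left C8 is a ring carbon bonded to N4, and on the right it is an end of the diene, with the group and C3 trans across C8-C5. The fluorine stands further off, three bonds from C8.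

The reaction energies compared are electronic ones, for the gas phase; lower means further towards the negative; at 1.0 kcal/mol or less apart, two reaction energies are too close to call; at neither level is a structure relaxed again: reactants and products stand as optimised at B3LYP-D3(BJ)/def2-SVP; one definition serves both members: right-hand side less left-hand side, taken between the separate, relaxed molecules of the two sides.

The methyl member has a reaction energy of -33.0 kcal/mol at B3LYP-D3(BJ)/def2-SVP, the 2-fluorophenyl member one of -37.4 kcal/mol: the 2-fluorophenyl member is lower in reaction energy by 4.4 kcal/mol.

Taken at ωB97M-V/def2-TZVP, the reaction energy is -37.0 kcal/mol in the methyl member's case and -39.5 kcal/mol in the 2-fluorophenyl member's; the two differ by 2.5 kcal/mol, with the 2-fluorophenyl member the lower.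

On paper, the 2-fluorophenyl member's reaction forwards and the methyl member's backwards add up to an exchange, whose energy is the 2-fluorophenyl member's reaction energy less the methyl member's.

As the level changes, the methyl member's reaction energy shifts by -4.0 kcal/mol, the 2-fluorophenyl member's by -2.1 kcal/mol; the difference reads -4.4 kcal/mol at B3LYP-D3(BJ)/def2-SVP and -2.5 kcal/mol at ωB97M-V/def2-TZVP and so changes by 1.9 kcal/mol.

Within the class (315 counted pairs from 253 reactions), 0.5 kcal/mol is the median size of a difference's change, 4.5 kcal/mol that of a reaction energy's shift; in eight pairs out of ten the change is 1.2 kcal/mol or less; ranking is possible at B3LYP-D3(BJ)/def2-SVP for 240 pairs: at ωB97M-V/def2-TZVP the ranking comes out the same in 201, opposite in none, too close to call in 39; this pair was itself counted.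

For a pair of the class that was not counted, no correction is applied: the difference at B3LYP-D3(BJ)/def2-SVP is taken over at ωB97M-V/def2-TZVP, and eight times out of ten that misses by 1.2 kcal/mol or less; the lower member stays the lower in 201 of 240 pairs that can be ranked; the 0.5 kcal/mol of a difference compares with 4.5 kcal/mol for a reaction energy on its own: at least double; what is measured is the change of level, not the error of either level.

This pair's own difference changes by 1.9 kcal/mol between the two settings, outside the rule's 1.2 kcal/mol; at B3LYP-D3(BJ)/def2-SVP as at ωB97M-V/def2-TZVP, the lower reaction energy belongs to the 2-fluorophenyl member.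

How often such an estimate holds was counted on some computed cases of the class; for further cases it may hold less often.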